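Read as drawn, the open-chain reactant `C/[CH:8]=[C:3](\O)[CH:4]=[C:7](N)N` is a chain of four reacting carbons, C8, C3, C4 and C7. C8 carries a hydrogen and a methyl group. C3 carries a hydroxyl group. C4 carries only a hydrogen, and C7 bears two amino groups. The whole change is written as `C/[CH:8]=[C:3](\O)[CH:4]=[C:7](N)N>>C[CH:8]1[C:7](N)(N)[CH:4]=[C:3]1O`. The two ends of the chain are joined when C7-C8 forms, and the four reacting atoms then make up a ring of four. Within that ring C3-C8 drops to a single bond, C3-C4 rises to a double bond, and C7-C4 drops to a single bond.

The fork is only apparent: both paths change the very same four bonds, and they are one and the same reaction. Their drawings differ only by a stereo mark on the product side. Path 1 ends in `CC1C(O)=CC1(N)N`, drawn with no configuration at the methyl-bearing ring carbon, while path 2 ends in `C[C@H]1C(O)=CC1(N)N`, drawn with a defined configuration at that atom. The reaction gives both enantiomers, and any gap between the numbers for the two paths comes only from the shapes of the structures computed, not from the hand or stereo mark drawn.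

What would one expect from these drawings? The forecaster reasoned that the carbon with two identical amino groups could not be a stereocentre. It reasoned that the methyl-bearing carbon would then be the only stereogenic atom of the product. The forecaster argued that the two senses of closure should lead to a pair of mirror-image products. The forecaster held that the starting chain would be achiral, so the two transition states should be mirror images with identical energies. The forecaster concluded that any gap between them could come only from numerically different but physically equivalent optimised geometries.

The geometry of the saddle points is the first thing to consult, and one definition is needed for it: by bond order is meant the Wiberg bond order in the IAO basis, at B3LYP-D3(BJ)/def2-SVP. For the closing bond, the calculation finds that the two paths are about the same in the C7-C8 distance and the share of its change in bond order that C7-C8 has made, all at the transition state. As for where each saddle point lies along its path, the transition state is central in both paths.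

The heights come next, and they need a convention: energies are given in electronic energy at ωB97M-V/def2-TZVP//B3LYP-D3(BJ)/def2-SVP in the gas phase, unless something else is named, and a barrier is counted from the minimum at the reactant end of the path. On the comparison of the two climbs, the blind forecast that the two barriers would come out about the same holds: the barrier in electronic energy above the minimum at the reactant end of the path at ωB97M-V/def2-TZVP//B3LYP-D3(BJ)/def2-SVP in the gas phase on path 1, 43.9 kcal/mol, and that on path 2, 43.9 kcal/mol, are about the same. At the level of the geometries themselves, the calculation gives a 43.5 kcal/mol barrier in electronic energy above the minimum at the reactant end of the path at B3LYP-D3(BJ)/def2-SVP in the gas phase on path 1. The companion closure shows a 43.5 kcal/mol barrier in electronic energy above the minimum at the reactant end of the path at B3LYP-D3(BJ)/def2-SVP in the gas phase on path 2.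

The product ends of the two paths can be set side by side as well, and the calculation finds that the reaction energy in electronic energy between the minima at the two ends of the path at ωB97M-V/def2-TZVP//B3LYP-D3(BJ)/def2-SVP in the gas phase on path 1, 14.6 kcal/mol, and that on path 2, 14.6 kcal/mol, are about the same.

What remains is the gap itself and what may be claimed from it. According to the calculation, the barrier in electronic energy above the minimum at the reactant end of the path at ωB97M-V/def2-TZVP//B3LYP-D3(BJ)/def2-SVP in the gas phase of path 2 and that of path 1 lie 0.0 kcal/mol apart, which counts as about the same. The verdict on the fork is stated with matching restraint: path 1 and path 2 are the same reaction, so there is no winner to name.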